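Bonds made and broken in `COC(=O)c1ccc(/[N:7]=[CH:2]/[C:5](C(=O)OC)=[N+:1]=[N-:4])cc1>>COC(=O)c1ccc(-[n:7]2[cH:2][c:5](C(=O)OC)[n:1][n:4]2)cc1`: N7-N4 is made, and nothing is broken outright. As drawn, from left to right, this step is a ring closure of an alpha-diazoimine to a 1,2,3-triazole.

Now the reactant, `COC(=O)[C:5](/[CH:2]=[N:7]/c1ccc(C(=O)OC)cc1)=[N+:1]=[N-:4]`, read along its chain. Five reacting atoms lie in an open chain, in the order N7, C2, C5, N1, N4. N7 is the imine nitrogen: it carries a benzene ring on one side and is drawn double to C2 on the other. That benzene ring bears a methyl ester para to N7, and this group stands outside the reacting atoms. C2 carries one hydrogen and is joined to C5 by a bond drawn single. C5 is the diazo carbon: besides C2 it bears a second methyl ester, and it is drawn double to N1. N1 is the middle diazo nitrogen, with the formal plus charge, and it is drawn double to N4. N4 is the terminal diazo nitrogen, with the formal minus charge, and it carries nothing else.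

N7 and N4 are the two ends of this chain, and the new bond N7-N4 joins them. C2-C5 gains double-bond character. N7-C2, C5-N1 and N1-N4, all drawn double in the reactant, become bonds of the new ring. The product, `COC(=O)c1ccc(-[n:7]2[cH:2][c:5](C(=O)OC)[n:1][n:4]2)cc1`, has a five-membered ring made of N7, C2, C5, N1 and N4, and the formal charges are gone. N7 now bears the benzene ring, C2 and N4, while C2 has its hydrogen and C5 its ester.

Both barriers are electronic energies in the gas phase, counted from the reactant at its lowest located minimum, on geometries from B3LYP-D3(BJ)/def2-SVP. Between B3LYP-D3(BJ)/def2-SVP and ωB97M-V/def2-TZVP this step's barrier moves by +2.7 kcal/mol: from 7.4 kcal/mol to 10.1 kcal/mol. Its class, 64 steps computed alike, has a median of +1.9 kcal/mol for that change, with eight of ten from +0.4 kcal/mol to +2.6 kcal/mol: this step lies over the upper end of that span. In eight of ten or more of these steps the class's median, added to the barrier at B3LYP-D3(BJ)/def2-SVP, gave the barrier at ωB97M-V/def2-TZVP to within 1.5 kcal/mol: on a next step of the class computed alike allow for that much. This step's own sum, 9.3 kcal/mol, misses its barrier at ωB97M-V/def2-TZVP by 0.8 kcal/mol: within the allowance.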